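Bonds to make and bonds to change, straight from the reaction as drawn: `CC(=O)[C:4]#[N+:5][S-:8].CCC[C:6]#[N:7]>>CCC[c:6]1[s:8][n:5][c:4](C(C)=O)[n:7]1`. The step drawn here, read from left to right, is a 1,3-dipolar cycloaddition of a nitrile sulfide to a nitrile. Two new bonds have to be made, C4-N7 and S8-C6. No bond on the drawn structures breaks outright. C4-N5 and N7-C6 both stay in place, but each is drawn as a triple bond on the left and as a ring bond on the right.

Now the molecules, one at a time, for my own later reference. The nitrile sulfide is `CC(=O)[C:4]#[N+:5][S-:8]`. Its reacting atoms make a chain of three: C4, N5, S8. C4 is triple-bonded to N5, N5 carries a formal positive charge, and S8 at the open end of the chain carries a formal negative charge. C4 bears an acetyl group, so the carbonyl carbon is bonded directly to C4 and a methyl group stands on the far side of that carbonyl. S8 has N5 as its one neighbour.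

The partner is butyronitrile, `CCC[C:6]#[N:7]`, with no formal charges anywhere. C6 is the nitrile carbon and N7 the nitrile nitrogen. C6 bears a propyl chain, attached through its methylene end, and N7 has C6 as its one neighbour.

The product is `CCC[c:6]1[n:7][c:4](C(C)=O)[n:5][s:8]1`, a thiadiazole ring of five atoms, with no formal charges left. Walking round it from S8 goes to N5, to C4, to N7, to C6 and back to S8. Two of the ring links arrive with the nitrile sulfide and one arrives with butyronitrile; the remaining two are the new bonds. The pairing to keep straight: C4 joins the nitrile nitrogen N7, and S8 joins the nitrile carbon C6. So C4 ends up between N5 and N7, still holding the acetyl group, and C6 ends up between N7 and S8, still holding the propyl chain. N5, N7 and S8 bear no substituent in the product. Neither the acetyl group nor the propyl chain has a bond on the list of changes; each stays attached to its ring carbon from start to finish.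

Counted from the complex of the two partners, the energies are electronic, at B3LYP-D3(BJ)/def2-SVP in the gas phase; how far a bond has come is measured by the share made of its change in Wiberg bond order from end to end of the path. The barrier comes to 11.7 kcal/mol, the reaction energy to -41.9 kcal/mol. At the saddle point C4-N7 measures 2.03 Å (bond order 0.32) and S8-C6 measures 2.69 Å (bond order 0.23). At the saddle point the two forming bonds have come 22% of their way on the mean; its class, 55 steps computed alike, has a median of 20%, with eight of ten from 17% to 22%: this step lies at the upper edge of that span, within a point of its end. These steps split at their median reaction energy, -51.7 kcal/mol: the more downhill half has its saddle points at a median of 18%, the other half at 21%: in this class the bonds have come less far at the saddle points of the more downhill steps; this step is of the less downhill half. Beside two other classes computed alike, from the most downhill on, each with its median reaction energy and the median of how far the bonds have come at its saddle points: this step's class, 55 steps: -51.7 kcal/mol, 20%; a 1,3-dipolar cycloaddition of an azimine to an alkene, 202 steps: -29.3 kcal/mol, 39%; a [3,3]-sigmatropic shift of an allylic azide (Winstein rearrangement), 47 steps: +3.7 kcal/mol, 53%. In this step's class the bonds have come within 3 points of the class's median in eight of ten or more of the steps: so much to allow for on a next step of the class; less far the more downhill that next step is.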